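Can the barriers tell apart the four ways in which two small molecules join into one ring?

One molecule is `CC/[CH:1]=[N+:8](/C)[CH2-:3]`. Here C1 is double-bonded to N8, which holds the positive charge, and C3 is a negatively charged methylene end on the same nitrogen. C1 also carries an ethyl group and N8 a methyl group. The other molecule is `C/[CH:4]=[CH:2]\CC#N`, an alkene with a methyl group on C4 and a cyanomethyl group on C2. Drawn for path 3, the reaction is `CC/[CH:1]=[N+:8](/C)[CH2-:3].C/[CH:4]=[CH:2]\CC#N>>CC[C@@H:1]1[N:8](C)[CH2:3][C@@H:4](C)[C@H:2]1CC#N`.

The ends C1 and C3 each have to bond to one alkene carbon, and the alkene can be taken up in two ways round. On paths 3 and 4, C1-C2 and C3-C4 form. On paths 2 and 1, C1-C4 and C3-C2 form. In every case C1-N8 drops to a single bond, and the alkene bond between C2 and C4 drops to a single bond as well. Each product is a five-membered ring holding N8, with its methyl group still attached. Reading the products, the ring carbon next to C1 carries the cyanomethyl group on paths 3 and 4, and the methyl group on paths 2 and 1.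

Each way round also comes under two names, with the methyl group on the alkene as the reference: path 3 and path 1 are endo, path 4 and path 2 are exo. Path 3 ends in `CC[C@H]1[C@H](CC#N)[C@H](C)CN1C`, path 2 in `CC[C@@H]1[C@H](C)[C@H](CC#N)CN1C`, path 4 in `CC[C@H]1[C@@H](CC#N)[C@@H](C)CN1C` and path 1 in `CC[C@H]1[C@H](C)[C@H](CC#N)CN1C`. Anyone wanting one of these four rings has plain questions to ask. Does the way round change the barrier? Does the endo or exo name change it?

One note on terms: by bond order is meant the Wiberg bond order in the IAO basis, by charge the IAO charge, at B3LYP-D3(BJ)/def2-SVP. How far have the new bonds come at each transition state? Starting with path 3, the two forming bonds have made 25% of their change in bond order on average at the transition state of path 3. For path 2, the two forming bonds have made 23% of their change in bond order on average at the transition state of path 2. Turning to path 4, the two forming bonds have made 24% of their change in bond order on average at the transition state of path 4. And for path 1, the two forming bonds have made 25% of their change in bond order on average at the transition state of path 1.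

Now the heights of these four passes. Unless something else is named, barriers are counted from the separated molecules and given in electronic energy, in the gas phase, at ωB97M-V/def2-TZVP//B3LYP-D3(BJ)/def2-SVP. Path 3 has a barrier on path 3 of 0.7 kcal/mol in electronic energy above the separated molecules at ωB97M-V/def2-TZVP//B3LYP-D3(BJ)/def2-SVP in the gas phase. Path 2 comes to a barrier on path 2 of 0.6 kcal/mol in electronic energy above the separated molecules at ωB97M-V/def2-TZVP//B3LYP-D3(BJ)/def2-SVP in the gas phase. Path 4 shows a barrier on path 4 of -0.2 kcal/mol in electronic energy above the separated molecules at ωB97M-V/def2-TZVP//B3LYP-D3(BJ)/def2-SVP in the gas phase. Path 1 has a barrier on path 1 of 1.0 kcal/mol in electronic energy above the separated molecules at ωB97M-V/def2-TZVP//B3LYP-D3(BJ)/def2-SVP in the gas phase.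

Here is the verdict on the two exo paths: the barrier in electronic energy above the separated molecules at ωB97M-V/def2-TZVP//B3LYP-D3(BJ)/def2-SVP in the gas phase of path 2 and that of path 4 lie 0.8 kcal/mol apart, which counts as about the same, and path 4 and path 2 lie too close to name a winner. Setting the two paths with the name exo and endo on the first way round beside each other, the barrier in electronic energy above the separated molecules at ωB97M-V/def2-TZVP//B3LYP-D3(BJ)/def2-SVP in the gas phase of path 4 and that of path 3 lie 0.9 kcal/mol apart, which counts as about the same. Between the two endo paths, the barrier in electronic energy above the separated molecules at ωB97M-V/def2-TZVP//B3LYP-D3(BJ)/def2-SVP in the gas phase on path 3, 0.7 kcal/mol, and that on path 1, 1.0 kcal/mol, are about the same. For the pair of path 4 and path 1, the barrier in electronic energy above the separated molecules at ωB97M-V/def2-TZVP//B3LYP-D3(BJ)/def2-SVP in the gas phase on path 4, -0.2 kcal/mol, is lower than that on path 1, 1.0 kcal/mol. Over all four, the calculation has a range of 1.2 kcal/mol between the lowest and the highest value of the barrier in electronic energy above the separated molecules at ωB97M-V/def2-TZVP//B3LYP-D3(BJ)/def2-SVP in the gas phase in the series.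

What do the transition states themselves look like side by side? Where on the way do they stand? The transition state is early in all four paths. Does one new bond run out of step with its partner on any path? At the transition state of path 3, C3-C4 and C1-C2 are about equally far along, with a synchronicity of 0.96 at the transition state of path 3. C1-C4 and C3-C2 are about equally far along at the transition state of path 2, with a synchronicity of 0.99 at the transition state of path 2. C3-C4 and C1-C2 are about equally far along at the transition state of path 4, with a synchronicity of 0.95 at the transition state of path 4. C1-C4 and C3-C2 are about equally far along at the transition state of path 1, with a synchronicity of 0.94 at the transition state of path 1.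

What about the finished rings? Path 3 has a reaction energy on path 3 of -72.9 kcal/mol in electronic energy between the separate, relaxed molecules of the two sides at ωB97M-V/def2-TZVP//B3LYP-D3(BJ)/def2-SVP in the gas phase. Path 2 comes to a reaction energy on path 2 of -71.8 kcal/mol in electronic energy between the separate, relaxed molecules of the two sides at ωB97M-V/def2-TZVP//B3LYP-D3(BJ)/def2-SVP in the gas phase. Path 4 shows a reaction energy on path 4 of -70.8 kcal/mol in electronic energy between the separate, relaxed molecules of the two sides at ωB97M-V/def2-TZVP//B3LYP-D3(BJ)/def2-SVP in the gas phase. Path 1 has a reaction energy on path 1 of -72.0 kcal/mol in electronic energy between the separate, relaxed molecules of the two sides at ωB97M-V/def2-TZVP//B3LYP-D3(BJ)/def2-SVP in the gas phase.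

The method used for the geometries gives its own heights for the same four passes, and a reader can set them beside those above. Path 3 has a barrier on path 3 of -3.2 kcal/mol in electronic energy above the separated molecules at B3LYP-D3(BJ)/def2-SVP in the gas phase. Path 2 comes to a barrier on path 2 of -3.6 kcal/mol in electronic energy above the separated molecules at B3LYP-D3(BJ)/def2-SVP in the gas phase. Path 4 shows a barrier on path 4 of -3.8 kcal/mol in electronic energy above the separated molecules at B3LYP-D3(BJ)/def2-SVP in the gas phase. Path 1 has a barrier on path 1 of -3.5 kcal/mol in electronic energy above the separated molecules at B3LYP-D3(BJ)/def2-SVP in the gas phase.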